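Start with what you can read off the structures, the groups on and next to the reacting atoms, in this step: `[H]/[N:9]=[CH:7]\N.C[CH2:1][CH:8](C)N>>C/[CH:1]=[C:8](/C)N.N[CH2:7][NH2:9]`. What changes in this step is this: a carbon-hydrogen bond forms, a hydrogen-nitrogen bond forms, two carbon-hydrogen bonds break, a carbon-carbon single bond becomes a double bond and a carbon-nitrogen double bond becomes a single bond; the class of this step holds steps that start from two molecules, taken from a public data set and computed anew, that share one pattern of such changes with it. For the class it counts which bonds change and which of them share an atom, nothing else in the molecules; no member has more than 9 non-hydrogen atoms.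

What do you see in the saturated amine, with its chain of four carbons? C8 carries a methyl group, an amino group, H8 and C1, and C1 carries a methyl group, H1 and one further hydrogen. And in the other molecule, formamidine? C7 carries one hydrogen and an amino group and is double-bonded to N9, and N9 carries one hydrogen. Where does each named hydrogen end up? H8 passes from C8 to C7: C8-H8 breaks and C7-H8 forms. H1 passes from C1 to N9: C1-H1 breaks and N9-H1 forms. What happens between the heavy atoms? C8-C1 rises to a double bond, and C7-N9 drops to a single bond. At the saddle point the reacting atoms form a ring of six atoms: C1, H1, N9, C7, H8 and C8. What is new in the products? You now have an enamine, with C1 bearing a single hydrogen in its new double bond to C8, and methanediamine, in which C7 and N9 each bear two hydrogens.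

Gas phase, electronic energies, barriers from the separated molecules; the geometries come from B3LYP-D3(BJ)/def2-SVP. 48.1 kcal/mol at B3LYP-D3(BJ)/def2-SVP, 58.2 kcal/mol at ωB97M-V/def2-TZVP: this step's barrier moves by +10.1 kcal/mol between the two. Its class, 54 steps computed alike, has a median of +9.5 kcal/mol for that change, with eight of ten from +8.4 kcal/mol to +11.5 kcal/mol: this step lies inside that span. For a next step computed alike expect the barrier at ωB97M-V/def2-TZVP within 2.0 kcal/mol of its barrier at B3LYP-D3(BJ)/def2-SVP plus the class's median: it held in eight of ten or more of these steps. This step's own barriers, 48.1 kcal/mol at B3LYP-D3(BJ)/def2-SVP and 58.2 kcal/mol at ωB97M-V/def2-TZVP, differ by 10.1 kcal/mol; once the median is added the distance is 0.6 kcal/mol (the sum: 57.6 kcal/mol): within the allowance. This step is itself among the 54 steps counted.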